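`C(c1cc2[n:6]c([S:1][CH2:3][C:8]([NH:7][c:5]3nccnc3)=[O:4])[nH]c2cc1Cl)(=O)OC`

The bond C8-N7 has the carbonyl oxygen O4 and the methylene carbon C3 at its carbon end, and the hydrogen H7 and the pyrazine ring carbon C5 at its nitrogen end. Behind C3 comes the sulfur S1, which ties the chain to a benzimidazole; the ring nitrogen N6 of that benzimidazole bears no hydrogen, and its benzene ring bears a chlorine and a methyl ester.

`C(c1cc2[n:6]c([S:1][CH2:3][C:8]([NH:7][c:5]3nccnc3)=[O:4])[nH]c2cc1Cl)(=O)OC`

The step is a turn around the bond from carbon to nitrogen in an N-aryl amide. The turn carries H7 and C5 around C8-N7 while O4 and C3 hold the other end. The neural network potential OrbMol v2 yielded the geometries and energies. The drawing leaves several questions open. Which nitrogen substituent faces O4 at each end of the motion? Does the nitrogen keep its shape at the top, and what happens to the turning bond? Does H7 stay in contact with N6, and do the bonds C3-C8 and N7-C5 take part? What energy does the passage cost?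

C5 and H7 trade places: C5 is on the side of O4 at the outset, H7 at the finish. The torsions give this exchange in angles. At the outset the torsion angle O4-C8-N7-H7 is about -175°, at the top 66°, at the finish about 15°. The dihedral angle O4-C8-N7-C5 reads -63° at the top, against about -5° at the outset and about -175° at the finish. At the top C5 and H7 straddle the carbonyl plane and lean toward O4.

The bond lengths come next. C8-N7 is 1.36 Å at the outset, 1.45 Å at the top and 1.38 Å at the finish. C8-O4 is 1.21 Å at the outset, 1.19 Å at the top and 1.21 Å at the finish. At the outset C8-C3 is 1.52 Å, at the top 1.51 Å, at the finish 1.52 Å. The shape at the nitrogen follows from its angles. At the top the sum of the three bond angles at N7 comes to about 340°; it is 359° at the outset and 359° at the finish.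

The remaining questions of shape concern the parts beyond the turning bond. The contact H7···N6 is 4.9 Å at the top, against 2.0 Å at the outset and 4.3 Å at the finish. The group joined through C3-C8 turns as well: the torsion S1-C3-C8-O4 passes from about 95° through 5° at the top to about 35°. A turn about N7-C5 comes with the motion. The potential was fitted to ωB97M-V with def2-TZVPD.

The energies complete the walk. Barriers count from the first minimum, in gas-phase electronic energy. The path crosses a saddle point 17.4 kcal/mol above the start. A single initial conformer stands behind the barrier. The end lies 7.7 kcal/mol above the start. The same saddle point carries 9.7 kcal/mol for the reverse step. Only one of the two paths over the top was calculated.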